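What becomes of the labelled atoms in the step `O=[C:6]1[CH2:5][C@:7](c2ccccc2)(C2CC2)[O:8]1>>O=[C:6]=[O:8].c1ccc([C:7](C2CC2)=[CH2:5])cc1`? As drawn, from left to right, this step is a loss of carbon dioxide from a beta-lactone ([2+2] cycloreversion to an alkene). C7 carries a phenyl group and a cyclopropyl group. The reactant is a lactone with a ring of four atoms. The neighbours of C7 in the ring are C5, a methylene carbon with two hydrogens, and O8, the ring oxygen. C6, joined to both C5 and O8, is the carbonyl carbon and carries the exocyclic oxygen. The product side holds two separate molecules. One is carbon dioxide, made up of C6, O8 and the exocyclic oxygen. The other is an alkene with the phenyl and cyclopropyl groups on C7 and C5 as its methylene end. Two ring bonds are gone: C5-C6 breaks and C7-O8 breaks. Each of the two ring bonds that remain, C5-C7 and O8-C6, rises to a double bond. No pair of atoms is bonded on the product side that was unbonded in the reactant. C7 is a stereocentre in the reactant and no stereocentre in the alkene. No atom on either side bears a formal charge. Electronic energies in the gas phase are used throughout; both levels are run on one set of geometries, from B3LYP-D3(BJ)/def2-SVP; by reaction energy is meant the difference between the separate, relaxed molecules of the two sides. This step's reaction energy reads -7.9 kcal/mol at B3LYP-D3(BJ)/def2-SVP and -14.1 kcal/mol at B3LYP-D3(BJ)/def2-TZVP: the reaction energy shifts by -6.2 kcal/mol. In this class, with 172 steps counted, the shift has its median at -6.0 kcal/mol; -6.7 kcal/mol to -5.1 kcal/mol holds eight of ten; this step, one of those counted, lies inside that span. As to a further step of the class, the reaction energy at B3LYP-D3(BJ)/def2-TZVP is estimated as the one at B3LYP-D3(BJ)/def2-SVP less 6.0 kcal/mol, with a margin of 0.9 kcal/mol (how far the span above reaches from its median); such a margin covers the move from one level to the other and says nothing of the error left at the second. Applied to this step, the rule turns -7.9 kcal/mol into -13.9 kcal/mol (less 6.0 kcal/mol), where B3LYP-D3(BJ)/def2-TZVP gives -14.1 kcal/mol; 0.2 kcal/mol apart, inside the margin.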